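`CO[C:7]1=[N:9][C@H:1](c2ccccc2)[CH2:3]1`

How long is C3-C1 at the saddle point of `CO[C:7]1=[N:9][C@H:1](c2ccccc2)[CH2:3]1>>CO[C:7](/[N:9]=[CH:1]/c1ccccc1)=[CH2:3]`, and what does it cost to get there?

As drawn, from left to right, this step is a four-electron ring opening of a 1-azetine.

The reactant `CO[C:7]1=[N:9][C@H:1](c2ccccc2)[CH2:3]1` holds a four-membered ring. C7 carries the methoxy group and is doubly bonded to N9. C1 carries the phenyl group and one hydrogen, and C3 is a methylene group joined to both C1 and C7. Thus the phenyl group stands on one end of the bond that has to go, and the methoxy group stands on the ring carbon next to the other end.

The changes can be read off the drawing. C3-C1 breaks, C3-C7 rises to a double bond, N9-C1 rises to a double bond, and C7-N9 drops to a single bond. The product is `C=C(/N=C/c1ccccc1)OC`.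

For the analysis of the saddle point, charges are IAO charges and bond orders are Wiberg bond orders in the IAO basis, at B3LYP-D3(BJ)/def2-SVP. How long is the breaking bond there, and what bond order remains in it? How do the other three bonds stand at that point? Does electron density gather on C3 or on C1 as the two carbons part?

In the calculation, the reactant has C3-C1 at 1.57 Å at the reactant end of the path, and the saddle point has C3-C1 at 2.16 Å at the transition state. The optimised saddle point carries a bond order of 0.53 for C3-C1, and C3-C1 has covered 48% of the way to its product bond order. The remaining bonds stand at a bond order of 1.25 for C3-C7, a bond order of 1.25 for N9-C1 and a bond order of 1.49 for C7-N9.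

This is a central transition state, and the path runs in one stage.

The methylene end has -0.29 e on C3 at the reactant end of the path and -0.39 e on C3 at the transition state. The phenyl-bearing end has 0.02 e on C1 at the reactant end of the path and 0.05 e on C1 at the transition state.

Now the energy. Barriers are counted from the minimum at the reactant end of the path; unless something else is named they are given in electronic energy, in the gas phase, at ωB97M-V/def2-TZVP//B3LYP-D3(BJ)/def2-SVP. How high is the saddle point? The computed climb comes to a barrier of 33.5 kcal/mol in electronic energy above the minimum at the reactant end of the path at ωB97M-V/def2-TZVP//B3LYP-D3(BJ)/def2-SVP in the gas phase.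

Does the surrounding medium move this height? Going from the gas phase to the SMD (solvation model based on density) continuum model of acetonitrile at B3LYP-D3(BJ)/def2-SVP, in electronic energy, raises the barrier, counted from the reactant at its lowest located minimum, by 1.6 kcal/mol.

Where does the step end? The path closes with a 4.4 kcal/mol reaction energy in electronic energy between the minima at the two ends of the path at ωB97M-V/def2-TZVP//B3LYP-D3(BJ)/def2-SVP in the gas phase.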